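What has to happen to the bonds in `C/[C:5](C[C:6](=O)[NH2:7])=[CH:9]\N>>C[C:5]1([CH:9](N)[NH2:7])C[C:6]1=O`, and how much does its barrier depend on the kind of calculation?

C6-C5 and N7-C9 have to form, C6-N7 has to break, and C5-C9 drops to a single bond. The steps classed with this one are steps that start from one molecule, taken from two public data sets and computed anew; they share one pattern of bonds with it: a carbon-carbon bond forms, a carbon-nitrogen bond forms, a carbon-nitrogen bond breaks and a carbon-carbon double bond becomes a single bond. For the class it counts which bonds change and which of them share an atom, nothing else in the molecule; no member has more than 10 non-hydrogen atoms.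

Now the molecule itself. The reactant is an open chain of four carbons with a primary amide at one end and an enamine at the other. C6 is the amide carbon: it carries the carbonyl oxygen and N7, which bears two hydrogens, and a methylene group links it to C5. C5 carries a methyl group and is double-bonded to C9, and C9 carries one hydrogen and an amino group of its own. At the saddle point the reacting atoms C5, C6, N7 and C9 form a ring of four atoms. The product is a cyclopropanone: the new C6-C5 bond closes a three-membered ring of C5, the methylene carbon and the carbonyl carbon C6. C5 now bears the methyl group and C9 outside the ring, and C9 bears one hydrogen, its original amino group and N7.

Both barriers are electronic energies in the gas phase, counted from the minimum at the reactant end of the path, on geometries from B3LYP-D3(BJ)/def2-SVP. From M06-2X/def2-TZVP to ωB97M-V/def2-TZVP this step's barrier goes from 72.2 kcal/mol to 71.9 kcal/mol: by -0.3 kcal/mol. Eight of ten of the 182 steps of its class computed alike show a move between -2.2 kcal/mol and -0.2 kcal/mol, with a median of -1.1 kcal/mol: this step lies inside that span. For a next step computed alike expect the barrier at ωB97M-V/def2-TZVP within 1.1 kcal/mol of its barrier at M06-2X/def2-TZVP plus the class's median: of the steps counted, eight of ten or more bear that out. This step itself: 72.2 kcal/mol at M06-2X/def2-TZVP against 71.9 kcal/mol at ωB97M-V/def2-TZVP, 0.3 kcal/mol apart; with the median added 71.1 kcal/mol, 0.8 kcal/mol apart: within the allowance; for this one step adding the median widens the miss. This step is one of the 182 steps counted.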